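Start with what sits on the reacting atoms: `C[N+:6](=[CH2:5])[N-:4]C(=O)C(F)(F)F.C[CH:3]=[CH2:7]>>C[N:6]1[CH2:5][CH2:7][C@@H:3](C)[N:4]1C(=O)C(F)(F)F`. You see N4 carrying a trifluoroacetyl group and the formal negative charge. Next to it stands N6, with a methyl group, the formal positive charge and a double bond to the methylene carbon C5. On the alkene, C3 carries a methyl group and C7 is the bare methylene end.

As drawn, from left to right, this step is a 1,3-dipolar cycloaddition of an azomethine imine to an alkene.

What has to change? C5-C7 forms and N4-C3 forms, while C5-N6 drops to a single bond and C7-C3 drops to a single bond. The product `C[C@@H]1CCN(C)N1C(=O)C(F)(F)F` holds a five-membered ring.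

What would you expect from these structures? The forecaster reasoned that propene would be a poor partner. It expected the methyl group to donate only weakly and the alkene to offer no conjugating activation. The forecaster argued that the trifluoroacetyl group would delocalise the negative charge and give a stabilised dipole. It judged that this dipole would react slowly with an electron-neutral alkene. For the energy of the whole step, the forecaster reasoned that two pi bonds would become two sigma bonds. It expected the lost delocalisation of the dipole and the amide to trim that gain, and it still expected an exothermic step.

So how high is the climb? Unless something else is named, barriers are counted from the separated molecules and given in electronic energy, in the gas phase, at ωB97M-V/def2-TZVP//B3LYP-D3(BJ)/def2-SVP. The calculation gives a barrier of 9.5 kcal/mol in electronic energy above the separated molecules at ωB97M-V/def2-TZVP//B3LYP-D3(BJ)/def2-SVP in the gas phase. The blind forecast of 24.0 kcal/mol for the barrier in electronic energy above the separated molecules at ωB97M-V/def2-TZVP//B3LYP-D3(BJ)/def2-SVP in the gas phase was 14.5 kcal/mol too high.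

Now go through the kinds of energy. Zero-point energy is the vibrational energy that a molecule keeps even at absolute zero. With that term in place you reach a barrier of 11.1 kcal/mol in electronic energy with zero-point energy above the separated molecules at ωB97M-V/def2-TZVP//B3LYP-D3(BJ)/def2-SVP in the gas phase. Enthalpy comes next, with a barrier of 10.4 kcal/mol in enthalpy above the separated molecules at ωB97M-V/def2-TZVP//B3LYP-D3(BJ)/def2-SVP in the gas phase. And free energy? There you arrive at a barrier of 24.4 kcal/mol in free energy (harmonic, 1 atm) above the separated molecules at ωB97M-V/def2-TZVP//B3LYP-D3(BJ)/def2-SVP in the gas phase. Treat the low modes differently and you have a barrier of 24.4 kcal/mol in free energy (low modes after Grimme, 1 atm) above the separated molecules at ωB97M-V/def2-TZVP//B3LYP-D3(BJ)/def2-SVP in the gas phase. Take the other standard state and you get a barrier of 22.5 kcal/mol in free energy (harmonic, 1 M) above the separated molecules at ωB97M-V/def2-TZVP//B3LYP-D3(BJ)/def2-SVP in the gas phase. With both changes you find a barrier of 22.5 kcal/mol in free energy (low modes after Grimme, 1 M) above the separated molecules at ωB97M-V/def2-TZVP//B3LYP-D3(BJ)/def2-SVP in the gas phase.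

What happens if you keep the geometries and vary the method? On the geometries optimised at B3LYP-D3(BJ)/def2-SVP, the saddle point's and those of the minima on both sides, the barrier in electronic energy above the separated molecules in the gas phase comes to 3.0 kcal/mol at B3LYP-D3(BJ)/def2-SVP, 7.7 kcal/mol at B3LYP-D3(BJ)/def2-TZVP, 6.0 kcal/mol at ωB97X-D/def2-SVP, 10.0 kcal/mol at ωB97X-D/def2-TZVP and 9.5 kcal/mol at ωB97M-V/def2-TZVP. Change the basis set alone, and set against B3LYP-D3(BJ)/def2-SVP, B3LYP-D3(BJ)/def2-TZVP//B3LYP-D3(BJ)/def2-SVP raises the barrier, counted from the separated molecules, by 4.7 kcal/mol; both barriers are in electronic energy in the gas phase. Change the functional alone, and set against B3LYP-D3(BJ)/def2-SVP, ωB97X-D/def2-SVP//B3LYP-D3(BJ)/def2-SVP raises the barrier, counted from the separated molecules, by 3.0 kcal/mol; both barriers are in electronic energy in the gas phase. Change both, and set against B3LYP-D3(BJ)/def2-SVP, ωB97X-D/def2-TZVP//B3LYP-D3(BJ)/def2-SVP raises the barrier, counted from the separated molecules, by 7.0 kcal/mol; both barriers are in electronic energy in the gas phase.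

Where does the step lead? The path shows a -37.9 kcal/mol reaction energy in electronic energy between the minima at the two ends of the path at B3LYP-D3(BJ)/def2-SVP in the gas phase. The same path has a -41.0 kcal/mol reaction energy in electronic energy between the minima at the two ends of the path at ωB97M-V/def2-TZVP//B3LYP-D3(BJ)/def2-SVP in the gas phase. The step carries a -48.3 kcal/mol reaction energy in electronic energy between the separate, relaxed molecules of the two sides at ωB97M-V/def2-TZVP//B3LYP-D3(BJ)/def2-SVP in the gas phase. The blind forecast of -42.0 kcal/mol for the reaction energy in electronic energy between the separate, relaxed molecules of the two sides at ωB97M-V/def2-TZVP//B3LYP-D3(BJ)/def2-SVP in the gas phase was 6.3 kcal/mol too high.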